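Bonds to account for, as drawn in `COC(=O)OC[C:8]#[CH:5].C[S:6][OH:2]>>COC(=O)OC[C:8](=[CH2:5])[S@@:6](C)=[O:2]`: C5-H2 and C8-S6 form, O2-H2 breaks. The step drawn here, read from left to right, is a syn addition of a sulfenic acid to an alkyne over five centres, giving the vinyl sulfoxide. Now the molecules, for later me. The alkyne `[CH:5]#[C:8]COC(=O)OC` is the methyl carbonate of propargyl alcohol: the carbonate carbon has a methoxy group on one side and, on the other, an oxygen leading to a methylene group, and that methylene group is bonded to the internal alkyne carbon C8. C5 is the terminal alkyne carbon and carries one hydrogen of its own. The sulfenic acid `CSO` is about as plain as they come: S6 bears a methyl group and O2, and O2 bears H2. What's new in the product: C5-C8 is now a double bond, and C5 is a terminal methylene end, with the former H2 beside its own hydrogen. C8 bears S6 beside the carbonate arm. S6 is a stereocentre, drawn with its methyl group, C8 and a sulfur-oxygen double bond to O2. The geometries come from B3LYP-D3(BJ)/def2-SVP; the barriers, electronic energies in the gas phase, count from the separated molecules. This step's barrier reads 4.4 kcal/mol at B3LYP-D3(BJ)/def2-SVP and 6.7 kcal/mol at B3LYP-D3(BJ)/def2-TZVP, a move by +2.3 kcal/mol. In its class, 338 steps computed alike, the same change comes to +1.7 kcal/mol in the median and to between +1.2 kcal/mol and +2.8 kcal/mol in eight of ten: this step lies inside that span. The class's median added to the barrier at B3LYP-D3(BJ)/def2-SVP estimates the barrier at B3LYP-D3(BJ)/def2-TZVP for a next step computed alike, 1.1 kcal/mol being the allowance: it held in eight of ten or more of these steps. With nothing added this step's barriers at B3LYP-D3(BJ)/def2-SVP and at B3LYP-D3(BJ)/def2-TZVP lie 2.3 kcal/mol apart; the sum comes to 6.1 kcal/mol with the median, 0.6 kcal/mol away: within the allowance. This step is itself among the 338 steps counted.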